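`c1ccc(O[C:7]([CH:2]=[C:6]=[O:4])=[O:1])cc1.C[CH:10]=[O:3]>>C[C@@H:10]1[O:1][C:7](Oc2ccccc2)=[CH:2][C:6](=[O:4])[O:3]1`

`c1ccc([C:7]([CH:2]=[C:6]=[O:4])=[O:1])cc1.C[CH:10]=[O:3]>>C[C@H:10]1[O:1][C:7](c2ccccc2)=[CH:2][C:6](=[O:4])[O:3]1`

The pair shown is made of two reactions of a single class: from left to right as drawn, a [4+2] cycloaddition of an alpha-oxoketene with a carbonyl compound to a 1,3-dioxin-4-one each time.

One change between the two: the group on C7. The phenoxy member has a phenoxy group there, attached through its oxygen; the phenyl member has a phenyl group, attached through a ring carbon.

Left-hand side, each member: two separate molecules. One is the ketene, with C6 double-bonded to C2 and to O4, and with C2 bonded to the acyl carbon C7, which bears O1 as its carbonyl oxygen. The other is acetaldehyde, with its carbonyl made of C10 and O3.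

Right-hand side, each member: one molecule with a six-membered ring. That ring runs O1, C7, C2, C6, O3, C10 and back to O1.

New on the right-hand side, the same in both members: O1-C10 forms and C6-O3 forms. Gone are double bonds, with their atoms staying bonded: O1-C7 drops to a single bond, C2-C6 drops to a single bond and C10-O3 drops to a single bond. C7-C2 rises to a double bond.

The changed group sits on C7 on both sides, directly on an atom whose bonds change. O1 and C2 are bonded to C7; C6 lies two bonds from it, through C2. On the right-hand side, C10 lies two bonds from C7, through O1, and O3 lies three bonds from it.

Two reaction energies within 1.0 kcal/mol of each other are too close to call; otherwise the more negative one is named as the lower; the four numbers rest on the structures optimised at B3LYP-D3(BJ)/def2-SVP; gas phase and electronic energy are common to the four reaction energies; one definition serves both members: right-hand side less left-hand side, taken between the separate, relaxed molecules of the two sides. The phenoxy member's reaction energy at M06-2X/def2-TZVP amounts to -22.8 kcal/mol, the phenyl member's to -33.0 kcal/mol; the two differ by 10.2 kcal/mol, with the phenyl member the lower. At ωB97M-V/def2-TZVP, -21.1 kcal/mol is computed as the reaction energy of the phenoxy member, -30.5 kcal/mol as that of the phenyl member: a difference of 9.4 kcal/mol, and the phenyl member lies lower. The difference, the phenyl member's reaction energy less the phenoxy member's, is itself a reaction energy: that of a formal exchange, the phenyl member's reaction run forwards and the phenoxy member's run backwards. The shifts from M06-2X/def2-TZVP to ωB97M-V/def2-TZVP are +1.7 kcal/mol (the phenoxy member) and +2.5 kcal/mol (the phenyl member); with its sign, the difference is -10.2 kcal/mol before and -9.4 kcal/mol after the change, 0.8 kcal/mol apart. The count for this class covers 824 pairs built from 468 reactions: 0.3 kcal/mol is the median size of a difference's change, 1.9 kcal/mol that of a reaction energy's shift; in eight pairs out of ten the change is 0.5 kcal/mol or less; for the 567 pairs that can be ranked at M06-2X/def2-TZVP, the ranking at ωB97M-V/def2-TZVP is the same in 527, reversed in none and too close to call in 40; this pair is part of that count. In the case of one more pair from this class, the difference at M06-2X/def2-TZVP serves as the estimate at ωB97M-V/def2-TZVP, to within 0.5 kcal/mol eight times out of ten; in 527 of the 567 ranked pairs the lower member stays the same; for a single reaction energy the median shift is 1.9 kcal/mol, two times the difference's 0.3 kcal/mol or more; the accuracy of either level is not what these counts test. This pair: a change of 0.8 kcal/mol in the difference, outside the 0.5 kcal/mol that covers eight pairs in ten; and the phenyl member keeps the lower reaction energy from M06-2X/def2-TZVP to ωB97M-V/def2-TZVP.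

How often such an estimate holds was counted on some computed cases of the class; for further cases it may hold less often.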